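`C/[N:3]=[CH:6]/[CH:8]([NH2:7])[CH:9](C)C`

Bonds to make: C9-C6 and N3-H7; bonds to break: C8-C9 and N7-H7; the step as drawn is `C/[N:3]=[CH:6]/[CH:8]([NH2:7])[CH:9](C)C>>[H]/[N:7]=[CH:8]/[CH:6]([NH:3]C)[CH:9](C)C`. A class means here the same pattern of bonds that form, break or change their order, between the same elements; its members are steps of two public data sets, computed anew.

Note to self, reading the left side: the reactant is an imine with an amino group on the neighbouring carbon. N3 bears a methyl group and is double-bonded to C6. C6 carries one hydrogen and is joined to C8. C8 is a saturated carbon with one hydrogen, the amino nitrogen N7 and an isopropyl group attached through its methine carbon C9. N7 has two hydrogens, and H7 is one of them. Neither side of the equation has a formal charge.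

Two things change place in this step. The isopropyl group goes from C8 to C6: C8-C9 breaks and C9-C6 forms, and C9 keeps its own hydrogen and both methyl groups. H7 goes from N7 to N3: N7-H7 breaks and N3-H7 forms. C6 and C8 stay joined to each other throughout, and both the group and the hydrogen cross from the C8 side to the C6 side of that pair. Meanwhile C6-N3 drops to a single bond and C8-N7 rises to a double bond.

At the saddle point the reacting atoms form a ring of six atoms, running N3, H7, N7, C8, C9, C6 and back to N3.

The product is an imine again, now at the other end: N7 bears a single hydrogen in its new double bond to C8, while C6 holds the isopropyl group and a secondary amine nitrogen, N3, with its methyl group and the former H7.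

Electronic energies in the gas phase, barriers from the minimum at the reactant end of the path; both levels on geometries from B3LYP-D3(BJ)/def2-SVP. -0.9 kcal/mol: by so much this step's barrier moves from B3LYP/def2-SVP, 54.5 kcal/mol, to B3LYP-D3(BJ)/def2-SVP, 53.6 kcal/mol. For that change the class's median is -0.8 kcal/mol over 42 steps computed alike; eight of ten lie between -2.1 kcal/mol and +0.1 kcal/mol; this step lies inside that span. Add the class's median to a barrier at B3LYP/def2-SVP: in eight of ten or more of these steps the sum lay within 1.3 kcal/mol of the barrier at B3LYP-D3(BJ)/def2-SVP; on a next step of the class allow for as much. On this step itself 54.5 kcal/mol with the median added gives 53.7 kcal/mol, 0.1 kcal/mol from the 53.6 kcal/mol at B3LYP-D3(BJ)/def2-SVP: within that allowance; without the median added the miss is 0.9 kcal/mol; this step is itself among the 42 steps counted.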